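Drawn structures first: `[CH2:5](N(C)C)/[CH:8]=[C:7](\c1c(ccc(c1)Cl)OCC(C)C)n1ncnc1.c12C([N:9]([O:3])C(=O)c1cccc2)=O>>C(Oc1ccc(Cl)cc1/[C:7](=[CH:8]\[CH:5]N(C)C)n1ncnc1)C(C)C.[N:9]1([OH:3])C(c2c(cccc2)C1=O)=O`. On the left stand the substrate and the phthalimide oxyl. In the substrate, C5 carries H5 and the dimethylamino nitrogen and is bonded to C8. C8 is double-bonded to C7, and C7 carries the triazole ring and the chlorine-bearing aryl ring. In the phthalimide oxyl, O3 sits on N9, and N9 stands between two carbonyl groups. On the right, C5 is a radical carbon and O3 carries the former H5. As drawn, C5-H5 breaks and H5-O3 forms.

As drawn, the step is a hydrogen atom transfer to the phthalimide N-oxyl radical.

The forecaster was given the drawings, the changing bonds, the method and what was asked, but no number. The forecaster reasoned that C5 was doubly activated. It expected the nitrogen lone pair and the neighbouring double bond to stabilise the radical at C5, and it concluded that the C5-H5 bond should be unusually weak. The forecaster thought the new oxygen-hydrogen bond should be comparatively strong, and it expected a clearly exothermic step. The forecaster argued that polar effects should help as well, with charge flowing from the amine carbon toward the oxyl oxygen. It judged that some cost should remain because the C5-H5 bond would have to align with the lone pair and the alkene pi system. Conjugation into the aryl and triazole rings should develop only in part at the saddle point. The forecaster concluded that the step should keep a barrier, since it thought the stabilised oxyl a moderately reactive radical. For the geometry, the forecaster reasoned that an exothermic step should place the hydrogen nearer C5 than a symmetric transfer would. It expected a stretched C5-H5 bond beside a somewhat longer H5-O3 distance.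

Now the energy. Energies are gas-phase electronic energy, counted from the two partners' complex. The origin of energies and coordinates is OrbMol v2 (a neural network potential). The potential aims to copy ωB97M-V/def2-TZVPD. A small network trained on similar steps at the potential's target DFT level corrected the electronic energies.

The calculation arrives at a 14.5 kcal/mol barrier. The blind forecast of 7.0 kcal/mol for the barrier lies 7.5 kcal/mol under the calculated value. For the step as a whole there is a reaction energy that comes to -13.1 kcal/mol between the minima at either end, with the products still together as one complex. Just one starting arrangement and conformer of the partners was followed.

Next, the geometry around the transferring hydrogen. The link between the radical carbon and its neighbour shows C8-C5 at 1.50 Å at the reactant end, C8-C5 measuring 1.47 Å at the saddle and C8-C5 measuring 1.38 Å at the product end of the path. One bond further out, the optimised structures have C7-C8 of length 1.33 Å at the path's reactant end, C7-C8 measuring 1.34 Å in the transition state and C7-C8 measuring 1.39 Å at the product end. On the oxyl side, the same three structures have an N9-O3 length of 1.25 Å at the start of the path, N9-O3 measuring 1.31 Å at the saddle and N9-O3 measuring 1.36 Å at the path's end.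

Then the two bonds to the hydrogen itself. The carbon side comes with C5-H5 measuring 1.11 Å at the reactant end, and the saddle point has C5-H5 measuring 1.24 Å at the saddle. The forecast of 1.24 Å for C5-H5 is exactly the calculated value.

The oxygen side remains. The product has H5-O3 of length 0.98 Å at the path's end. The saddle point has H5-O3 at 1.43 Å. The guess of 1.33 Å for H5-O3 is 0.10 Å shorter than the calculated value. The electronic energies contain no zero-point energy, and a hydrogen moves in this step. A hydrogen bond that is not drawn joins the former H5 to a bridging oxygen at the end.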